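In `FC(F)(F)[C@H:7]([CH:4]=[CH2:9])[O:2][C:3](C(F)(F)F)=[NH:6]>>FC(F)(F)/[CH:7]=[CH:4]\[CH2:9][NH:6][C:3](C(F)(F)F)=[O:2]`, N6-C9 has to be made and O2-C7 has to be broken. The step drawn here, read from left to right, is a [3,3]-sigmatropic rearrangement of an allylic imidate to an amide (the Overman type).

What does the reactant hold at its reacting atoms? It is the allylic imidate. C3 carries a trifluoromethyl group, a double bond to N6 and a single bond to O2, and N6 bears one hydrogen. O2 links C3 to C7. C7 is a stereocentre as drawn: it carries one hydrogen, a second trifluoromethyl group, O2 and C4. C4 bears one hydrogen and a double bond to C9, and C9 is a methylene end with two hydrogens.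

Which other bonds change? Four bonds keep their atoms and change their order. C3-O2 rises to a double bond, and N6-C3 drops to a single bond. At the allylic part of the molecule, C7-C4 rises to a double bond, and C4-C9 drops to a single bond.

What shape do the reacting atoms take at the saddle point? There O2, C3, N6, C9, C4 and C7 form a ring of six atoms, in a chair.

What is new in the product? It is the amide. C3 now bears a carbonyl oxygen, O2, and N6 keeps its hydrogen and links C3 to the methylene carbon C9. C7 is no longer a stereocentre: it bears one hydrogen, its trifluoromethyl group and the new double bond to C4. That double bond is drawn cis, with the trifluoromethyl group and C9 on the same side.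

Electronic energies in the gas phase, barriers from the reactant at its lowest located minimum; both levels on geometries from B3LYP-D3(BJ)/def2-SVP. This step's barrier reads 35.0 kcal/mol at B3LYP-D3(BJ)/def2-SVP and 41.4 kcal/mol at ωB97M-V/def2-TZVP, a move by +6.4 kcal/mol. Its class, 85 steps computed alike, has a median of +5.4 kcal/mol for that change, with eight of ten from +4.3 kcal/mol to +6.4 kcal/mol: this step lies at the upper edge of that span. A next step of this class computed alike: its barrier at B3LYP-D3(BJ)/def2-SVP plus the class's median, give or take 1.1 kcal/mol, is what to expect at ωB97M-V/def2-TZVP: it held in eight of ten or more of these steps. Held against this step: the sum, 40.4 kcal/mol, lies 1.0 kcal/mol from the barrier at ωB97M-V/def2-TZVP, 41.4 kcal/mol: inside the allowance.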